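I read the bonds off the drawing: `c1c[cH:9][n:3][n:1][cH:4]1.CC(C)[C:7]#[CH:2]>>CC(C)[c:7]1[cH:9]cc[cH:4][cH:2]1.[N:1]#[N:3]`. C4-C2 has to form. C9-C7 has to form. C4-N1 has to break. N3-C9 has to break. The ring of `c1c[cH:9][n:3][n:1][cH:4]1` has six atoms, with N1 and N3 side by side, C4 on N1 and C9 on N3. The alkyne `[CH:2]#[C:7]C(C)C` carries the isopropyl group on C7, and C2 is its terminal carbon. So C4 takes C2, C9 takes C7, and a new six-membered carbon ring closes. N1 and N3 are left over as `N#N`. The isopropyl group stays on C7 in `CC(C)c1ccccc1`.

The step drawn here, read from left to right, is a Diels-Alder reaction of a triazine or pyridazine with an alkyne in which dinitrogen leaves in the same kinetic step. From the saddle point the path followed at this level leads down to the aromatic ring and dinitrogen and passes the bicyclic adduct's geometry without stopping at a minimum.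

I have one saddle point to think about. Its geometry, and those of the minima on both sides, come from optimisation at B3LYP-D3(BJ)/def2-SVP in the gas phase. Every other level is a single point on those geometries.

Now my questions. How high is the barrier at each level? What does a change of level do to it? How far apart in energy do the two sides lie? I fix the convention: unless something else is named, an energy here is an electronic energy at B3LYP-D3(BJ)/def2-SVP in the gas phase, and a barrier is counted from the separated molecules.

The shifts come next, one level at a time. Going from B3LYP-D3(BJ)/def2-SVP to B3LYP/def2-SVP//B3LYP-D3(BJ)/def2-SVP, in electronic energy in the gas phase, raises the barrier, counted from the separated molecules, by 8.9 kcal/mol. I keep the same structures for the second single point. Going from B3LYP-D3(BJ)/def2-SVP to ωB97X-D/def2-TZVP//B3LYP-D3(BJ)/def2-SVP, in electronic energy in the gas phase, raises the barrier, counted from the separated molecules, by 6.0 kcal/mol.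

Now I write down the barriers themselves, with the geometry's own level in front. Level after level on the same structures (the saddle point and the minima on both sides, from B3LYP-D3(BJ)/def2-SVP), the barrier in electronic energy above the separated molecules in the gas phase reads 26.1 kcal/mol at B3LYP-D3(BJ)/def2-SVP, 35.0 kcal/mol at B3LYP/def2-SVP and 32.1 kcal/mol at ωB97X-D/def2-TZVP.

Last, I take the two sides of the drawn equation, each molecule relaxed on its own. The calculation gives a reaction energy of -97.5 kcal/mol between the separate, relaxed molecules of the two sides, in electronic energy at B3LYP-D3(BJ)/def2-SVP in the gas phase. Next comes a reaction energy of -93.9 kcal/mol between the separate, relaxed molecules of the two sides, in electronic energy at B3LYP/def2-SVP//B3LYP-D3(BJ)/def2-SVP in the gas phase. Then comes a reaction energy of -98.8 kcal/mol between the separate, relaxed molecules of the two sides, in electronic energy at ωB97X-D/def2-TZVP//B3LYP-D3(BJ)/def2-SVP in the gas phase.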